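`F[C:1]1=[CH:8][CH:7]=[CH:3][C@H:4]1[SiH3:5]>>F[C:1]1([SiH3:5])[CH:8]=[CH:7][CH:3]=[CH:4]1`

`N#CC[C:1]1=[CH:8][CH:7]=[CH:3][C@H:4]1[SiH3:5]>>N#CC[C:1]1([SiH3:5])[CH:8]=[CH:7][CH:3]=[CH:4]1`

Each of the two reactions drawn here, read from left to right, is a [1,5]-sigmatropic shift of a silyl group around a cyclopentadiene ring.

The single change between the two structures is the group on C1: a fluorine atom in the fluoro member, and in the cyanomethyl member a cyanomethyl group, joined through its methylene carbon. Each reactant is a five-membered carbon ring with two ring double bonds. In it, C4 is the saturated ring carbon, carrying the silyl group and one hydrogen, and C1 is its ring neighbour. In both members the Si5-C4 bond breaks and the Si5-C1 bond forms. The varied group therefore stands directly on a reacting atom, the carbon that receives the silyl group. Around the ring, C1-C8 and C7-C3 drop to single bonds, while C4-C3 and C8-C7 rise to double bonds. Each product is a cyclopentadiene whose saturated ring carbon is C1, bearing both the silyl group and the varied group.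

Gaps of 1.0 kcal/mol or less are left uncalled; for either member a barrier is the height above the reactant at its lowest located minimum; each structure is the one optimised in the gas phase, with the solvent model added by a single-point calculation; every barrier below is an electronic energy at B3LYP-D3(BJ)/def2-SVP.

In the gas phase the calculation gives 19.8 kcal/mol for the fluoro member and 15.4 kcal/mol for the cyanomethyl member, a gap of 4.4 kcal/mol with the cyanomethyl member as the lower.

In a conductor-like polarizable continuum model of acetonitrile one finds a barrier of 19.8 kcal/mol for the fluoro member and of 15.8 kcal/mol for the cyanomethyl member; between the two lies a gap of 4.0 kcal/mol, the cyanomethyl member being the lower.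

Going from the gas phase to the conductor-like model of acetonitrile, the barrier of the fluoro member moves by 0.0 kcal/mol, that of the cyanomethyl member by +0.4 kcal/mol; taken as the cyanomethyl member's barrier less the fluoro member's, the gap is -4.4 kcal/mol in the gas phase and -4.0 kcal/mol in the conductor-like model of acetonitrile, a move of 0.4 kcal/mol.

For the 132 pairs counted in this class, which 107 reactions make up, the median size of a barrier's move is 0.1 kcal/mol, that of a gap's move 0.2 kcal/mol; 0.5 kcal/mol or less is the move of eight gaps in ten; where the gap is called in the gas phase, in 98 pairs, the order holds in the conductor-like model of acetonitrile in 95, turns in none and is too close to call in 3; the count takes in this pair too.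

With a further pair of the class in view, what the gap is in the gas phase serves as the estimate in the conductor-like model of acetonitrile, and eight of ten stay within 0.5 kcal/mol of that; a barrier's own median move, 0.1 kcal/mol, does not exceed a gap's 0.2 kcal/mol; how true the continuum model is lies outside these numbers.

This pair's own move of the gap, 0.4 kcal/mol, lies within the 0.5 kcal/mol that covers eight cases of ten; the pair's order holds: the cyanomethyl member has the lower barrier in the gas phase and in the conductor-like model of acetonitrile.

How often such an estimate holds was counted on some computed cases of the class; for further cases it may hold less often.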